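`C[C:2](=[O:1])/[C:6](N)=[C:8](\C)N` is where the first reaction starts, and `C[C:5](C(O)C[CH:10](C)N)=[O:11]` is where the second reaction starts. Both are small open chains with a methyl ketone at one end and nitrogen along the chain. Each is worth reading atom by atom before anything is said about what the calculation makes of it.

Take the enone to begin with. The carbonyl carbon C2 carries a methyl group and the oxygen O1, and it is joined to C6, one end of a carbon-carbon double bond. C6 bears an amino group. The other end of the alkene, C8, bears a second amino group and a methyl group. All ten hydrogens of the molecule belong to the two methyl groups and the two amino groups; O1, C2, C6 and C8 carry none themselves. The product is `C[C@@:2]12[O:1][C@:6]1(N)[C@@:8]2(C)N`. Two bonds form. C2-C8 forms, which ties the carbonyl carbon to the alkene carbon that bears the methyl group, and C6-O1 forms, which ties the oxygen to the alkene carbon next to the carbonyl group. C2-O1 drops to a single bond and C6-C8 drops to a single bond. The old links of the chain all stay in place. What comes out is a pair of three-membered rings sharing one edge: one ring made of two carbons and the oxygen, the other of three carbons. The shared edge is the old link between the carbonyl carbon and its alkene neighbour. Both amino groups and both methyl groups are carried along untouched. At the saddle point the reacting atoms O1, C2, C6 and C8 form a ring of four atoms.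

The second reaction's starting material is saturated apart from its ketone. C5 is the carbonyl carbon, with a methyl group and O11 on it. Next along the chain comes a carbon with a hydroxyl group, then a methylene group, then C10, which bears a methyl group, an amino group and the hydrogen H10. The molecule has thirteen bonds to hydrogen, and the one from C10 to H10 is among them. The product is `C[C:5]1([OH:11])C(O)C[C:10]1(C)N`. Here too two bonds form: C10-C5 forms and closes the chain on itself, and O11-H10 forms, which turns the ketone oxygen into a hydroxyl group. C10-H10 breaks, and C5-O11 drops to a single bond. What comes out is a ring of four carbons that bears two hydroxyl groups, two methyl groups and the amino group. The hydrogen has moved from carbon to oxygen in the same step in which the ring closes. At the saddle point the reacting atoms C5, O11, H10 and C10 form a ring of four atoms.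

Side by side, the drawings have things in common. Each starts from a methyl ketone, each uses up the carbonyl double bond, and each makes one new carbon-carbon bond to the carbonyl carbon and one new bond to the carbonyl oxygen. They also part in plenty of ways. The first reaction uses an alkene as the partner of the ketone and ends in two fused three-membered rings with the oxygen inside the skeleton; the second reaction uses a saturated carbon and its hydrogen and ends in one four-membered ring with the oxygen outside it as an alcohol. The first molecule has two amino groups; the second has one amino group and one hydroxyl group at the start.

Sorting the changing bonds by the atoms at their ends, one or more of the bonds that form or break in the second reaction end at a hydrogen atom, in the first reaction none does; both start from one molecule and end as one.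

All barriers here stand at ωB97M-V/def2-TZVP on geometries from B3LYP-D3(BJ)/def2-SVP in the gas phase; each barrier is counted from the minimum at the reactant end of the path. Temperature 298.15 K; zero-point and thermal terms from a frequency calculation at B3LYP-D3(BJ)/def2-SVP. The first reaction's barrier in kcal/mol: electronic energy 80.9; with zero-point energy 79.3; enthalpy 78.8; free energy (harmonic, 1 atm) 80.7; free energy (low modes after Grimme, 1 M) 80.1. From electronic energy to free energy, the second reaction's barrier in kcal/mol reads 85.0 (electronic energy), 81.1 (zero-point energy added), 80.8 (enthalpy), 82.1 (free energy, harmonic, 1 atm), 81.8 (free energy, low modes after Grimme, 1 M). A move of the standard state from 1 atm to 1 M changes neither free-energy barrier: one species goes in and one saddle point comes out in each reaction. Apart from the standard state, the last step moves the first reaction's barrier by about -0.7 and the second's by about -0.3 kcal/mol: the low modes' treatment after Grimme.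

Between the enone closure and the hydrogen-shift closure, the second reaction's barrier is the higher in both: by 4.1 kcal/mol in electronic energy and by 1.7 kcal/mol in free energy (low modes after Grimme, 1 M), a gap narrower by 2.4 kcal/mol. For the two ketones the calculation finds that zero-point energy shifts the second reaction's barrier by -3.9 and the first reaction's by -1.6 kcal/mol; 2.3 kcal/mol lies between the two steps, and the lower one is the second reaction's. Keep the count of bonds to hydrogen from the drawings in mind: above 2,500 cm-1 the first reaction has ten modes in the reactant and ten at the saddle point, the second thirteen and twelve; in both the first count equals the number of bonds to hydrogen atoms. C10-H10 is the bond to hydrogen that breaks, and the computed split says that the modes above 2,500 cm-1 move the first reaction's barrier by -0.5 and the second's by -4.1 kcal/mol: the second reaction's part is the lower by 3.6 kcal/mol; all other modes together move the first's by -1.1 and the second's by +0.2 kcal/mol. Looking beyond these two ketones, the zero-point step is the lower where a hydrogen is among the atoms whose bonds form or break, as in 79 of 100 pairs of this kind. In the second reaction the bond to hydrogen that is being broken has lost its stiff stretch at the saddle point: that motion has become the way over the barrier; half a quantum of a stretch near 3,000 cm-1, some 4 kcal/mol, is no longer there to be paid. Turning to the enone closure and its kin, among the 2,894 reactions from one molecule with no hydrogen among the atoms whose bonds form or break, whose changing bonds close a ring of four, the zero-point step has a median of -1.9 and its first and last tenth at -3.3 and -0.8 kcal/mol: the first reaction's, -1.6 kcal/mol, lies between these two tenths. On the side of the hydrogen-shift closure, the second reaction's zero-point step, -3.9 kcal/mol, lies between the first and the last tenth of the 345 reactions from one molecule, where a hydrogen goes from carbon to oxygen: median -4.1, first and last tenth -5.2 and -2.9 kcal/mol.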